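`c1cnccc1-c1nn(cc1/C=[N:2]/[n:5]1[c:8](-[c:1]2[cH:4]ccc[c:3]2[Cl:6])[n:7]c2ccccc2c1=O)-c1ccc(cc1)C`

A: The part that moves is the chlorophenyl ring on C1, which turns on C8-C1 against the fused ring system holding C8, N5 and N7. Here is the whole molecule: `c1cnccc1-c1nn(cc1/C=[N:2]/[n:5]1[c:8](-[c:1]2[cH:4]ccc[c:3]2[Cl:6])[n:7]c2ccccc2c1=O)-c1ccc(cc1)C`

B: The motion is a rotation about the bond linking two aromatic rings, by way of the flat form.

A: What flanks C8-C1?

B: Next to the axis, C3 bears a chlorine, C4 bears a hydrogen, N5 bears a nitrogen substituent and N7 is bare.

A: Where do the numbers come from?

B: The source of both geometries and energies is the neural network potential OrbMol v2.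

A: And what did the forecaster think, seeing only the drawing?

B: The forecaster took N5 as the bulky flank, as it carried the imine nitrogen N2 in the plane of its ring, while N7 held only a lone pair. The forecaster judged this flat form the easier of the two, with chlorine beside N7 and H4 beside N2, and reasoned that the opposite form would force chlorine against the imine nitrogen at far greater cost. Even so, the forecaster saw penalties in chlorine pushed against the N7 lone pair and in H4 running into N2. Bond-angle splaying, ring puckering and N2 bending out of plane were thought to relieve part of this, with regained conjugation offsetting a little. The forecaster pictured a strongly twisted start, the flanking groups outweighing weak conjugation, with the rings not quite perpendicular and chlorine leaning toward N7. The forecaster finally committed to a moderate barrier, above that of a simple chlorinated biaryl and far below that of a locked one.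

A: What did the calculation find?

B: The scale is gas-phase electronic energy, from the starting form, save where noted. The path climbs to a saddle point 15.8 kcal/mol above the start in electronic energy. The path began from a single initial conformer. The same crossing costs a barrier of 16.6 kcal/mol in free energy at 298 K, low modes after Grimme. The path also holds a barrier of 14.7 kcal/mol in electronic energy for the way back. The second minimum sits 1.1 kcal/mol above the first in electronic energy. The free energy of the step at 298 K comes to 0.9 kcal/mol.

A: What does the saddle point look like?

B: At the transition state N5 faces C4 and N7 faces C3. At the saddle point the dihedral angle N5-C8-C1-C3 comes to 172°. On the edge where N5 faces C4, the closest contact at the transition state is N2···H4 at 2.00 Å. Where N7 passes C3, the nearest approach is N7···Cl6 at 2.78 Å.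

A: How does the geometry change along the path?

B: Before the turn the twist about C8-C1 is about 65°, at the saddle point 5°, after the turn about 80°. Before the turn C8-C1 is 1.49 Å, at the saddle point 1.51 Å, after the turn 1.49 Å. The angle N5-C8-C1 passes from 117° through 122° at the saddle to 116°.

A: How did the forecast fare?

B: For the barrier in electronic energy the forecast was 10.0 kcal/mol, 5.8 kcal/mol too low. The forecast of 76° for the twist at the start was about 11° too wide.

A: What stands behind the energies?

B: The potential imitates ωB97M-V with def2-TZVPD.

A: What remains open?

B: The passage with N5 facing C3 was not computed.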